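Start with the alkene `C[C:3](C)=[CH2:6]`: C3 carries two methyl groups, and C6 is a bare methylene end. Beside it put the alkene `C[C:3](Cl)=[CH2:6]`: C3 carries one methyl group and one chlorine, and C6 is again a methylene end. The oxidant is the same in both cases, `O=[N+]([O-])c1ccc([C:4](=[O:9])[O:5][OH:8])cc1`, where O8 is the outer oxygen of the peroxide chain and bears H8.

What happens to them? The methyl case is drawn as `C[C:3](C)=[CH2:6].O=[N+]([O-])c1ccc([C:4](=[O:9])[O:5][OH:8])cc1>>C[C:3]1(C)[CH2:6][O:8]1.O=[N+]([O-])c1ccc([C:4]([OH:9])=[O:5])cc1`. Reading that scheme, you see that C6-O8, C3-O8 and H8-O9 form, while O8-H8 and O8-O5 break. The product `CC1(C)CO1` has a three-membered ring.

Where does the change sit? On C3 itself, an atom that gains a bond.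

What would you predict from the structures alone? The forecaster reasoned that the double bond would attack O8 as a nucleophile and that the barrier should depend on its electron density. It expected the second methyl group to push density into the double bond. The forecaster thought that chlorine on C3 would withdraw density and would destabilise the positive charge developing there. It expected the methyl member to have the lower barrier, and the forecaster guessed a size for the gap as well.

Now the barriers: unless the sentence names something else, read every energy as electronic energy at ωB97M-V/def2-TZVP on geometries from B3LYP-D3(BJ)/def2-SVP in the gas phase and every barrier as measured from the separated molecules. The blind forecast that the methyl member would have the lower barrier holds: the barrier in electronic energy above the separated molecules at ωB97M-V/def2-TZVP//B3LYP-D3(BJ)/def2-SVP in the gas phase for the methyl member, 18.2 kcal/mol, is lower than that for the chloro member, 23.0 kcal/mol. As for the size of the gap, the blind forecast of 5.0 kcal/mol for the gap by which the methyl member would lie below the other, both barriers taken in electronic energy above the separated molecules at ωB97M-V/def2-TZVP//B3LYP-D3(BJ)/def2-SVP in the gas phase, came out 0.2 kcal/mol too large, which counts as a hit. From one member to the other, the barrier in electronic energy above the separated molecules at ωB97M-V/def2-TZVP//B3LYP-D3(BJ)/def2-SVP in the gas phase of the chloro member lies 4.8 kcal/mol above that of the methyl member.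

Now open up each transition state. Which bond do you ask about now? C3-O8, on the atom that carries the change. C3-O8 at the transition state of the methyl member, 2.18 Å, is shorter than that bond at the transition state of the chloro member, 2.27 Å.

The other new bond to O8 is C6-O8. C6-O8 at the transition state of the methyl member, 2.09 Å, is longer than that bond at the transition state of the chloro member, 1.97 Å.

How far has that bond come? Here the bond orders are of Wiberg's kind, in the IAO basis, at B3LYP-D3(BJ)/def2-SVP. The share of its change in bond order that C6-O8 has made at the transition state of the chloro member, 40%, is larger than that at the transition state of the methyl member, 33%. Within the chloro member, at the transition state of the chloro member, C6-O8 is further along than C3-O8.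

Then take the two breaking bonds, O8-O5 and O8-H8. O8-O5 is further along than O8-H8 at the transition state of the methyl member, and at the transition state of the chloro member, O8-O5 is further along than O8-H8.

What about the rest of the oxidant's bonds? The two members are about the same in the H8-O9 distance, the O8-H8 distance, the O8-O5 distance, the share of its change in bond order that C3-O8 has made, the share of its change in bond order that H8-O9 has made, the share of its change in bond order that O8-H8 has made and the share of its change in bond order that O8-O5 has made, all at the transition state.

Where on the path do these structures stand? The transition state is early in both members.

And where does the step end? The reaction energy in electronic energy between the separate, relaxed molecules of the two sides at ωB97M-V/def2-TZVP//B3LYP-D3(BJ)/def2-SVP in the gas phase for the methyl member, -52.5 kcal/mol, and that for the chloro member, -51.6 kcal/mol, are about the same.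

Does the C3-O8 distance go along with the barrier here?

In this pair the lower barrier in electronic energy above the separated molecules at ωB97M-V/def2-TZVP//B3LYP-D3(BJ)/def2-SVP in the gas phase goes with the shorter C3-O8 distance at the transition state.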